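Two new bonds have to be made in `C[N+:1](=[CH2:9])[N-:3]C(=O)C(F)(F)F.C1CC1[C:8]#[CH:2]>>C[N:1]1[CH2:9][C:8](C2CC2)=[CH:2][N:3]1C(=O)C(F)(F)F`: C9-C8 and N3-C2. Nothing has to come apart outright. The C9-N1 double bond drops to a single bond, and the C8-C2 triple bond ends up as a double bond. On the left, N1 carries the positive charge, a methyl group and the methylene carbon C9, while its neighbour N3 carries the negative charge and the trifluoroacetyl group. In the alkyne, C8 bears the cyclopropyl ring and C2 is the end carbon with its hydrogen. The product is a five-membered ring with two nitrogens side by side. The step drawn here, read from left to right, is a 1,3-dipolar cycloaddition of an azomethine imine to an alkyne.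

When I plan a reaction I want one number for the barrier, yet one saddle point can be quoted as several. From where is it counted? And how far does it move when the method changes while the structures stay put?

The setting, unless another is named: electronic energy, ωB97M-V/def2-TZVP//B3LYP-D3(BJ)/def2-SVP, the gas phase, with a barrier measured from the separated molecules. On that footing, the calculation finds a barrier of 13.7 kcal/mol in electronic energy above the separated molecules at ωB97M-V/def2-TZVP//B3LYP-D3(BJ)/def2-SVP in the gas phase. The same saddle point also has a barrier of 14.7 kcal/mol in electronic energy above the complex of the two partners at ωB97M-V/def2-TZVP//B3LYP-D3(BJ)/def2-SVP in the gas phase. The two starting points can also be compared at the level used for the geometries. Counted from the complex of the two partners the barrier in electronic energy at B3LYP-D3(BJ)/def2-SVP in the gas phase is 3.3 kcal/mol higher than counted from the separated molecules. One caution: in a basis of this size each partner borrows the other's basis functions once the two are close, which lowers the complex and the transition state by a few kcal/mol against the separated molecules (basis-set superposition).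

Now leave the structures alone and change the method. What does each method make of the climb from the separated molecules? In the calculation, one set of structures, the saddle point and the minima on both sides as optimised at B3LYP-D3(BJ)/def2-SVP, gives a barrier in electronic energy above the separated molecules in the gas phase of 8.0 kcal/mol at B3LYP-D3(BJ)/def2-SVP, 12.9 kcal/mol at M06-2X/6-311+G(d,p), 11.0 kcal/mol at M06-2X/6-31G(d), 7.1 kcal/mol at PBE0-D3(BJ)/def2-SVP and 13.7 kcal/mol at ωB97M-V/def2-TZVP. How far does each one stand from the level that made the geometries? One functional appears in two basis sets. With B3LYP-D3(BJ)/def2-SVP as the reference, M06-2X/6-31G(d)//B3LYP-D3(BJ)/def2-SVP gives a barrier, counted from the separated molecules, that is 3.0 kcal/mol higher, in electronic energy in the gas phase. With B3LYP-D3(BJ)/def2-SVP as the reference, M06-2X/6-311+G(d,p)//B3LYP-D3(BJ)/def2-SVP gives a barrier, counted from the separated molecules, that is 4.9 kcal/mol higher, in electronic energy in the gas phase. The remaining functional shares its basis set with the reference. With B3LYP-D3(BJ)/def2-SVP as the reference, PBE0-D3(BJ)/def2-SVP//B3LYP-D3(BJ)/def2-SVP moves the barrier, counted from the separated molecules, by no more than 0.9 kcal/mol, in electronic energy in the gas phase: the two values count as about the same.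

Where does the step lead? The reference gives a reaction energy of -56.9 kcal/mol in electronic energy between the minima at the two ends of the path at B3LYP-D3(BJ)/def2-SVP in the gas phase. The step has a reaction energy of -56.9 kcal/mol in electronic energy between the minima at the two ends of the path at ωB97M-V/def2-TZVP//B3LYP-D3(BJ)/def2-SVP in the gas phase.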